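The forecaster could see the structures, the bonds that change, the level and the medium, and it could see no number from the calculation. The drawn reaction is `COC(=O)[N-:2][N+:5](C)=[CH2:3].CC[C:6]#[CH:8]>>CC[C:6]1=[CH:8][N:2](C(=O)OC)[N:5](C)[CH2:3]1`. As drawn, from left to right, this step is a 1,3-dipolar cycloaddition of an azomethine imine to an alkyne. Partner A is `[CH2:3]=[N+:5](C)[N-:2]C(=O)OC`, which bears N2, C3 and N5, and partner B is `[CH:8]#[C:6]CC`, which bears C6 and C8.

Anyone with a pencil can read the next points off the drawing. Partner A has a methylene end, C3, double-bonded to N5. N5 carries a methyl group and a formal plus charge. N2, its neighbour, carries a formal minus charge and the ester group. Partner B is a terminal alkyne: C8 carries the hydrogen and C6 carries the ethyl group. Two bonds form, C3-C6 and N2-C8. C3-N5 drops to a single bond, and C6-C8 drops to a double bond. The product is a five-membered ring with two neighbouring nitrogens and one carbon-carbon double bond.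

The forecaster reasoned that the ester group on N2 would pull electron density from that nitrogen. It thought the ethyl group on C6 would make the alkyne a poor electron acceptor. It judged that neither partner would be strongly activated, and it inferred that the orbital gap would be moderate. It argued that the linear alkyne would have to bend, which should add to the barrier. Out of all this the forecaster guessed a figure for the barrier above the complex of the two partners.

For the lengths, the forecaster reasoned that N2 would carry most of the negative charge and would be the softer nucleophile. It thought C8 would be the open end of the alkyne and would carry the larger acceptor lobe. It expected N2-C8 to be the shorter of the two forming bonds at the saddle point and C3-C6 to be the longer. It expected the alkyne to be only modestly bent there and partner A to have lost little of its conjugation. It concluded that the transition state would be central.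

Now the energies come in. The level is ωB97M-V/def2-TZVP//B3LYP-D3(BJ)/def2-SVP in the gas phase, the energies are given in electronic energy with zero-point energy and a barrier is counted from the complex of the two partners, unless something else is named. On the geometries optimised at B3LYP-D3(BJ)/def2-SVP, the saddle point's and those of the minima on both sides, the barrier in electronic energy with zero-point energy above the complex of the two partners in the gas phase comes to 10.3 kcal/mol at B3LYP-D3(BJ)/def2-SVP, 9.9 kcal/mol at B3LYP-D3(BJ)/6-31G(d), 13.3 kcal/mol at M06-2X/6-311+G(d,p), 11.9 kcal/mol at M06-2X/6-31G(d) and 13.8 kcal/mol at ωB97M-V/def2-TZVP. The blind forecast of 18.0 kcal/mol for the barrier in electronic energy with zero-point energy above the complex of the two partners at ωB97M-V/def2-TZVP//B3LYP-D3(BJ)/def2-SVP in the gas phase came out 4.2 kcal/mol too high.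

Now the geometry of the saddle point, starting at the methylene end. The optimised structure has a C3-C6 distance of 2.30 Å at the transition state. The forecast of 2.30 Å for C3-C6 came out exactly right, which counts as a hit. At the other end of partner A, the saddle point has an N2-C8 distance of 2.25 Å. The forecast of 2.20 Å for N2-C8 came out 0.05 Å too short, which counts as a hit.

The finished ring has a C3-C6 distance of 1.52 Å at the product end of the path and an N2-C8 distance of 1.40 Å. The ring closure comes with a reaction energy of -56.7 kcal/mol between the minima at the two ends of the path, in electronic energy with zero-point energy at ωB97M-V/def2-TZVP//B3LYP-D3(BJ)/def2-SVP in the gas phase. The path has a single stage.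

What does it cost to bring the two partners into their saddle-point shapes? The electronic distortion energy of partner B at B3LYP-D3(BJ)/def2-SVP in the gas phase, 7.4 kcal/mol, is smaller than that of partner A, 8.8 kcal/mol. Against this cost stands an electronic interaction energy of -12.9 kcal/mol between the two distorted partners at the transition state at B3LYP-D3(BJ)/def2-SVP in the gas phase.

The last question concerns the state of the bonds at the saddle point. Charges are IAO charges and bond orders are Wiberg bond orders in the IAO basis, at B3LYP-D3(BJ)/def2-SVP. The two forming bonds have a bond order of 0.28 for C3-C6 at the transition state and a bond order of 0.25 for N2-C8. The two bonds of the starting partners that lose order have a bond order of 1.44 for C3-N5 and a bond order of 2.55 for C6-C8. Counted as progress along each forming bond, C3-C6 stands at 28% of its change in bond order and N2-C8 stands at 22% of its change in bond order. On average the two forming bonds stand at 25% of their change in bond order. The blind forecast that the transition state would be central does not hold: the saddle point is early.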